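To the forecaster the first question would be what each of the two molecules brings to the meeting. The reaction as drawn is `COC(=O)[C:3]1=[CH:8][CH:1]=[CH:7]C1.FC(F)[CH:9]=[O:4]>>COC(=O)[C@@:3]12C[C@@H:7]([CH:1]=[CH:8]1)[C@H:9](C(F)F)[O:4]2`. As drawn, from left to right, this step is a hetero-Diels-Alder reaction of a diene with a heterodienophile. Partner A is `COC(=O)[C:3]1=[CH:8][CH:1]=[CH:7]C1`, which bears C1, C3, C7 and C8, and partner B is `[O:4]=[CH:9]C(F)F`, which bears O4 and C9.

What can be read off the drawing without any calculation? The ring holds five carbons. C3 carries the ester group and is double-bonded to C8, C1 is double-bonded to C7, and a methylene carbon closes the ring between C7 and C3. In the other molecule, C9 carries the difluoromethyl group and is double-bonded to O4. The product settles which bonds change: C7-C9 and C3-O4 form, C1-C8 rises to a double bond, and C7-C1, C8-C3 and C9-O4 each drop to a single bond.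

The drawing stops there, and everything further is inference. The forecaster reasoned that C9 would be strongly electrophilic on account of its difluoromethyl neighbour. The forecaster judged that C7 would be the more nucleophilic end of the diene, a misreading of the usual polarity, in which the conjugated ester on C3 makes C7 the electrophilic end. On the forecaster's view, C7-C9 should therefore be well formed at the transition state. On the same view, the ester group on C3 was expected to lower the electron density at that end. The forecaster thought O4 would be a poor partner at this stage. C3-O4 should therefore stay long. For the barrier, the forecaster argued that the diene and the aldehyde would both be electron-poor. The forecaster concluded that this mismatch would fix the height of the climb. The forecaster judged that one bond well formed and the other scarcely begun would place the transition state centrally on the path.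

Each of those inferences can be put to the test, and two things have to be known for that: how high the climb is, and what its top looks like. Energies need a convention before they mean anything: unless something else is named, an energy here is an electronic energy at PBE0-D3(BJ)/def2-TZVP on geometries from B3LYP-D3(BJ)/def2-SVP in the gas phase and a barrier is counted from the separated molecules. This step's numbers are for its exo transition state.

What separates the two ends of the step? For the step as a whole the calculation arrives at a -13.1 kcal/mol reaction energy between the separate, relaxed molecules of the two sides, in electronic energy at PBE0-D3(BJ)/def2-TZVP//B3LYP-D3(BJ)/def2-SVP in the gas phase.

And the climb itself? The computed path has a 14.2 kcal/mol barrier above the separated molecules, in electronic energy at PBE0-D3(BJ)/def2-TZVP//B3LYP-D3(BJ)/def2-SVP in the gas phase. The blind forecast of 22.0 kcal/mol for the barrier in electronic energy above the separated molecules at PBE0-D3(BJ)/def2-TZVP//B3LYP-D3(BJ)/def2-SVP in the gas phase proved 7.8 kcal/mol too high.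

Does anything interrupt the way up? The path runs in one stage, through a saddle point with a single imaginary frequency of 462i cm-1.

Which distances describe that saddle point? The optimised structure has a C7-C9 distance of 1.92 Å at the transition state. The forecast of 2.05 Å for C7-C9 proved 0.13 Å too long, which counts as a hit. At the other end of the new ring, the same structure shows a C3-O4 distance of 2.15 Å. The forecast of 2.50 Å for C3-O4 proved 0.35 Å too long.

A distance needs a yardstick, so what do these bonds settle to? The path ends with a C7-C9 distance of 1.56 Å at the product end of the path and a C3-O4 distance of 1.47 Å.

Which of the two carries the motion across the top? Of the stretching of the two forming bonds in the imaginary mode, C7-C9 makes up 74%.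

Bond orders and charges come next, and bond orders are Wiberg bond orders in the IAO basis and charges are IAO charges, at B3LYP-D3(BJ)/def2-SVP. What do the orbitals of the separate partners offer? The gap from the HOMO of partner A to the LUMO of partner B at B3LYP-D3(BJ)/def2-SVP, 4.5 eV, is smaller than the gap from the HOMO of partner B to the LUMO of partner A at B3LYP-D3(BJ)/def2-SVP, 6.2 eV. Where has charge gone by the top of the climb? Partner A has given up 0.29 e of charge at the transition state.

What of the bonds already present in the drawing? The saddle point has a bond order of 1.47 for C1-C8 at the transition state, a bond order of 1.30 for C7-C1 and a bond order of 1.39 for C8-C3, and the aldehyde keeps a bond order of 1.40 for C9-O4.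

One question remains: how far have the two new bonds come? The structure carries a bond order of 0.53 for C7-C9 and a bond order of 0.29 for C3-O4. C7-C9 stands at 55% of its change in bond order, and C3-O4 stands at 32% of its change in bond order. The two forming bonds have made 44% of their change in bond order on average. The blind forecast that the transition state would be central holds: the transition state is central.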